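`C[c:3]1o[c:6](C)[cH:1][cH:4]1.CCOC[CH:8]=[O:7]`

Look at the ring of six atoms in which the bonds change, C3, C4, C1, C6, O7 and C8, as the ethoxy member has them: `C[c:3]1o[c:6](C)[cH:1][cH:4]1.CCOC[CH:8]=[O:7]>>CCOC[C@H:8]1[C@@:3]2(C)O[C@:6](C)([CH:1]=[CH:4]2)[O:7]1`. Which atoms belong to which molecule? C3, C4, C1 and C6 are carbons of `C[c:3]1[cH:4][cH:1][c:6](C)o1`, with a methyl group on C3 and on C6, and C8 and O7 are the carbonyl pair of `CCOC[CH:8]=[O:7]`. Two bonds form, C3-C8 and C6-O7. C8-O7 drops to a single bond, C3-C4 and C1-C6 drop to single bonds, and C4-C1 rises to a double bond.

Now the one change. In the methoxymethyl member the partner of `Cc1ccc(C)o1` is `COCC[CH:8]=[O:7]`. Both chains on C8 hold three carbons and one oxygen. In the ethoxy member that oxygen stands on the carbon next to C8, and in the methoxymethyl member it stands on the second carbon out from C8. The shift touches none of the six ring atoms. What does moving one oxygen do to the barrier? And does it reach the bonds at the ring?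

Unless the sentence names something else, read every energy as electronic energy at ωB97M-V/def2-TZVP on geometries from B3LYP-D3(BJ)/def2-SVP in the gas phase and every barrier as measured from the separated molecules. The members are compared by their exo transition states, and the endo ones are left out. In the calculation, from the methoxymethyl member to the ethoxy member the barrier in electronic energy above the separated molecules at ωB97M-V/def2-TZVP//B3LYP-D3(BJ)/def2-SVP in the gas phase goes down by 1.6 kcal/mol, from 23.8 kcal/mol to 22.2 kcal/mol.

What do the two transition states look like, member by member? By bond order is meant the Wiberg bond order in the IAO basis, by charge the IAO charge, at B3LYP-D3(BJ)/def2-SVP. The chain hangs on C8, and the new bond at C8 is C3-C8, so that is where to look now. Which of the two new bonds has come further in the methoxymethyl member? At the transition state of the methoxymethyl member, C3-C8 is further along than C6-O7. And in the ethoxy member? C3-C8 is further along than C6-O7 at the transition state of the ethoxy member.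

Now the lengths of both new bonds, then the charges on the atoms they join: what separates the two members there? The two members are about the same in the C3-C8 distance, the C6-O7 distance, the charge on C3, the charge on C6, the charge on C8 and the charge on O7, all at the transition state. Where along the path does each saddle point stand? The transition state is central in both members. And where does the step end? The reaction energy in electronic energy between the separate, relaxed molecules of the two sides at ωB97M-V/def2-TZVP//B3LYP-D3(BJ)/def2-SVP in the gas phase for the methoxymethyl member, -2.0 kcal/mol, and that for the ethoxy member, -2.6 kcal/mol, are about the same.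

The barriers come once more from the calculation that gave the geometries: the barrier in electronic energy above the separated molecules at B3LYP-D3(BJ)/def2-SVP in the gas phase for the ethoxy member, 19.7 kcal/mol, is lower than that for the methoxymethyl member, 22.6 kcal/mol.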